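`C[C@@H:2]1[C:4](=O)[CH:5]=[C:1]1c1c(F)c(F)c(F)c(F)c1F`

The single change between the two structures is the group on C1 of a four-membered ring: a pentafluorophenyl group in `C[C@@H:2]1[C:4](=O)[CH:5]=[C:1]1c1c(F)c(F)c(F)c(F)c1F` and a (trimethylsilyl)methyl group in `C[C@H:2]1[C:4](=O)[CH:5]=[C:1]1C[Si](C)(C)C`. The first is a benzene ring carrying five fluorine atoms; the second is a methylene unit carrying a silicon atom with three methyl groups. Each is attached to C1 through carbon.

The rest of the ring is common to both. C2 carries a methyl group, C4 is a ketone carbon, and C5 bears a hydrogen and is double-bonded to C1. The pentafluorophenyl member reacts as `C[C@@H:2]1[C:4](=O)[CH:5]=[C:1]1c1c(F)c(F)c(F)c(F)c1F>>C/[CH:2]=[C:1](/c1c(F)c(F)c(F)c(F)c1F)[CH:5]=[C:4]=O`, and the (trimethylsilyl)methyl member as `C[Si](C)(C)C[C:1]1=[CH:5][C:4](=O)[C@@H:2]1C>>C[Si](C)(C)C/[C:1](=[CH:2]/C)[CH:5]=[C:4]=O`. In both, C4-C2 breaks and the ring opens to a chain. C4-C5 rises to a double bond, C1-C2 rises to a double bond, and C5-C1 drops to a single bond.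

The varied group therefore stands on neither atom of the breaking bond. It sits next to one of them, on the atom joined to C2, and that atom is itself an end of C1-C2 and C5-C1.

Two questions are open. What does this exchange at C1 do to the barrier of the ring opening? And what, if anything, differs between the two transition states?

Energies are given in electronic energy at ωB97M-V/def2-TZVP//B3LYP-D3(BJ)/def2-SVP in the gas phase, unless something else is named, and a barrier is counted from the reactant at its lowest located minimum. From the pentafluorophenyl member to the (trimethylsilyl)methyl member the barrier in electronic energy above the reactant at its lowest located minimum at ωB97M-V/def2-TZVP//B3LYP-D3(BJ)/def2-SVP in the gas phase goes down by 1.8 kcal/mol, from 33.7 kcal/mol to 31.9 kcal/mol.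

Now for the transition states themselves. Charges are IAO charges and bond orders are Wiberg bond orders in the IAO basis, at B3LYP-D3(BJ)/def2-SVP. The bond to ask about is C4-C2, the only one that breaks. How far has it come in each member, and what charge stands on C4, its carbonyl end? The two members are about the same in the share of its change in bond order that C4-C2 has made and the charge on C4, all at the transition state.

The other end of the breaking bond is C2, the atom directly beside the varied position. What charge does it carry in each member? The charge on C2 at the transition state of the (trimethylsilyl)methyl member, -0.22 e, is more negative than that at the transition state of the pentafluorophenyl member, -0.19 e.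

Where does the step end, once the chain is open? The reaction energy in electronic energy between the reactant and the product, each at its lowest located minimum at ωB97M-V/def2-TZVP//B3LYP-D3(BJ)/def2-SVP in the gas phase for the (trimethylsilyl)methyl member, 3.6 kcal/mol, is higher than that for the pentafluorophenyl member, 1.3 kcal/mol.

A final look goes to the barriers themselves: the barrier in electronic energy above the reactant at its lowest located minimum at B3LYP-D3(BJ)/def2-SVP in the gas phase for the pentafluorophenyl member, 30.7 kcal/mol, is higher than that for the (trimethylsilyl)methyl member, 28.7 kcal/mol.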